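Look at the two partners as drawn, class: `[CH2:5]=[N+:6]=[N-:2]` and `CC(C)C[CH:7]=[C:3](C)C`. What sits on the atoms that will react? In diazomethane, C5 carries two hydrogens, N6 stands in the middle and N2 is the bare terminal nitrogen. In the alkene, C3 carries two methyl groups, while C7 carries one hydrogen and an isobutyl chain. You can see at once that the two ends of the one molecule can meet the two ends of the other in two ways.

What are those two ways? The methyl-bearing carbon at carbon path joins C5 to C3 and N2 to C7: `[CH2:5]=[N+:6]=[N-:2].CC(C)C[CH:7]=[C:3](C)C>>CC(C)C[C@@H:7]1[N:2]=[N:6][CH2:5][C:3]1(C)C`. The methyl-bearing carbon at nitrogen path joins C5 to C7 and N2 to C3: `[CH2:5]=[N+:6]=[N-:2].CC(C)C[CH:7]=[C:3](C)C>>CC(C)C[C@@H:7]1[CH2:5][N:6]=[N:2][C:3]1(C)C`. Two bonds form on each path, and each product has a five-membered ring. On both paths C3-C7 drops to a single bond, and C5-N6 drops to a single bond as well.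

What would you expect from the structures alone? The forecaster argued that C5 would have trouble reaching C3 past its two methyl groups. It reasoned that the slender N2 should approach C3 with much less trouble. The forecaster reasoned that C7 should receive C5 comfortably, since its hydrogen and chain could rotate away. The forecaster thought that the filled orbital of diazomethane would govern the interaction with the empty orbital of the alkene. It expected the larger lobe of that empty orbital to lie on C7, facing the large lobe on C5, but it was probably mistaken about C7, since alkyl groups tend to put the larger lobe of the empty orbital on the more substituted carbon, here C3. The forecaster expected that the methyl-bearing carbon at nitrogen path would have the lower barrier, and it guessed a size for the gap.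

A word on the energies: the level is ωB97M-V/def2-TZVP//B3LYP-D3(BJ)/def2-SVP in the gas phase, the energies are given in electronic energy and a barrier is counted from the separated molecules, unless something else is named. As to the two barriers, the blind forecast that the methyl-bearing carbon at nitrogen path would have the lower barrier holds: the barrier in electronic energy above the separated molecules at ωB97M-V/def2-TZVP//B3LYP-D3(BJ)/def2-SVP in the gas phase on the methyl-bearing carbon at carbon path, 21.0 kcal/mol, is higher than that on the methyl-bearing carbon at nitrogen path, 19.9 kcal/mol. The blind forecast of 3.0 kcal/mol for the gap by which the methyl-bearing carbon at nitrogen path would lie below the other, both barriers taken in electronic energy above the separated molecules at ωB97M-V/def2-TZVP//B3LYP-D3(BJ)/def2-SVP in the gas phase, came out 1.9 kcal/mol too large, which counts as a hit. The methyl-bearing carbon at nitrogen path is favoured over the methyl-bearing carbon at carbon path, of the paths computed, and the barrier in electronic energy above the separated molecules at ωB97M-V/def2-TZVP//B3LYP-D3(BJ)/def2-SVP in the gas phase of the methyl-bearing carbon at carbon path lies 1.1 kcal/mol above that of the methyl-bearing carbon at nitrogen path.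

What do the two transition states look like? At both of them the reacting atoms form a ring of five atoms. One convention comes in here: by bond order is meant the Wiberg bond order in the IAO basis, by charge the IAO charge, at B3LYP-D3(BJ)/def2-SVP. The transition state is early in both paths. Where do the new bonds stand? One optimised structure has C5-C7 at 2.27 Å and N2-C3 at 2.29 Å at the transition state of the methyl-bearing carbon at nitrogen path. Its rival has C5-C3 at 2.23 Å and N2-C7 at 2.32 Å at the transition state of the methyl-bearing carbon at carbon path.

Now turn to the alkene carbons. You find a charge of -0.15 e on C7 at the transition state of the methyl-bearing carbon at nitrogen path and a charge of 0.01 e on C3. Across the fork you find a charge of 0.02 e on C3 at the transition state of the methyl-bearing carbon at carbon path and a charge of -0.17 e on C7. And the atoms of the diazomethane ends? The two paths are about the same in the charge on C5 and the charge on N2, all at the transition state.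

What about the products? The reaction energy in electronic energy between the separate, relaxed molecules of the two sides at ωB97M-V/def2-TZVP//B3LYP-D3(BJ)/def2-SVP in the gas phase on the methyl-bearing carbon at carbon path, -37.9 kcal/mol, is higher than that on the methyl-bearing carbon at nitrogen path, -39.2 kcal/mol. Finally, set two barriers side by side, starting with a barrier of 17.4 kcal/mol in electronic energy above the separated molecules at B3LYP-D3(BJ)/def2-SVP in the gas phase on the methyl-bearing carbon at carbon path. Beside it stands a barrier of 16.4 kcal/mol in electronic energy above the separated molecules at B3LYP-D3(BJ)/def2-SVP in the gas phase on the methyl-bearing carbon at nitrogen path.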